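The forecaster's first thought on seeing `C[C:8](=[O:3])O` and `N[C:2](=[O:6])O` side by side is that two carbonyl groups would have to add across each other. That much we can read off the drawing ourselves. C8-O6 forms and O3-C2 forms, and the four labelled atoms close a ring of four with the two oxygens on opposite corners. Let us fix the names before we go on: partner A is `C[C:8](=[O:3])O`, which bears O3 and C8, and partner B is `N[C:2](=[O:6])O`, which bears C2 and O6.

Now the reasoning toward a barrier. The forecaster reasoned that two carbon-oxygen double bonds would be traded for two ring single bonds in a small ring, so that the product should lie above the separated acids. It thought that a four-center closure of two polar double bonds would suffer from poor orbital overlap, and that this should push the barrier up further.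

Then the two new bonds. The forecaster argued that the amino group on C2 would feed electron density into its carbonyl group, so that O6 should be the keenest nucleophile on the board. The forecaster held that the same donation would leave C2 a reluctant electrophile. The methyl group on C8 was expected to donate only weakly, so C8 should be the readier electrophile. The forecaster concluded that the contact between O6 and C8 should be the shorter one at the saddle point, and that the contact between O3 and C2 should be the longer one.

Finally the position of the saddle point. The forecaster reasoned that the product would be costly and that the carbonyl carbons would already be pyramidalizing on the way up. The saddle point was therefore expected to look like the product.

Now we turn to what the calculation gives, geometry to begin with. The saddle point shows C8-O6 at 1.64 Å and O3-C2 at 1.90 Å at the transition state, and the vibrational analysis gives a single imaginary frequency of 644i cm-1. For scale, the calculation gives a C8-O6 distance of 1.43 Å at the product end of the path and an O3-C2 distance of 1.45 Å. As for the course of the path, the path has a single stage.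

How far has the bonding moved? A word on definitions: charges are IAO charges and bond orders are Wiberg bond orders in the IAO basis, at B3LYP-D3(BJ)/def2-SVP. The calculation finds that C8-O6 stands at 63% of its change in bond order at the transition state, and that O3-C2 stands at 39% of its change in bond order. On the average, the two forming bonds have made 51% of their change in bond order on average. On the flow of charge between the molecules, partner B has given up 0.19 e of charge at the transition state.

How high is the climb? The convention comes before the number: unless something else is named, an energy here is an electronic energy at ωB97M-V/def2-TZVP on geometries from B3LYP-D3(BJ)/def2-SVP in the gas phase, and a barrier is counted from the separated molecules. The calculation gives a barrier of 44.1 kcal/mol in electronic energy above the separated molecules at ωB97M-V/def2-TZVP//B3LYP-D3(BJ)/def2-SVP in the gas phase. We can also ask where that cost sits, and the calculation finds that the 25.1 kcal/mol of electronic energy to distort partner A, the 19.9 kcal/mol of electronic energy to distort partner B and the electronic interaction energy of -1.2 kcal/mol between them add up to the barrier of 43.8 kcal/mol in electronic energy above the separated molecules at B3LYP-D3(BJ)/def2-SVP in the gas phase.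

Now we go through the guesses one at a time. On the height: the blind forecast of 45.0 kcal/mol for the barrier in electronic energy above the separated molecules at ωB97M-V/def2-TZVP//B3LYP-D3(BJ)/def2-SVP in the gas phase came out 0.9 kcal/mol too high, which counts as a hit. On the oxygen of partner B meeting the carbon of partner A: the blind forecast of 1.85 Å for C8-O6 at the transition state came out 0.21 Å too long. On the other new contact: the forecast of 2.10 Å for O3-C2 came out 0.20 Å too long. On where the saddle point sits along the path: the blind forecast that the transition state would be late does not hold: the transition state is central.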